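`COC[N:2]=[N+:3]=[N-:9].COC[C:4](C)=[CH2:8]`

Let us look first at what sits on the reacting atoms. N2 of the azide carries a methoxymethyl group, and the terminal N9 carries nothing. C4 of the alkene carries a methyl group and a methoxymethyl group, while C8 is a bare methylene end. We draw the whole step like this: `COC[N:2]=[N+:3]=[N-:9].COC[C:4](C)=[CH2:8]>>COC[N:2]1[N:3]=[N:9][C@@:4](C)(COC)[CH2:8]1`. Two new bonds form here, N2-C8 and N9-C4. The product as drawn holds a ring of five atoms. As drawn, from left to right, this step is a 1,3-dipolar cycloaddition of an azide to an alkene.

What would one say from the structures alone? The forecaster reasoned that two pi bonds would be spent and two sigma bonds gained, so the step should release energy. The forecaster argued that the nitrogen-nitrogen double bond left in the ring would be weak, and that this would keep the release moderate. The forecaster judged that the alkyl groups on C4 would help the barrier only a little. It reasoned that this orientation should bring no large electronic lowering. The forecaster expected C4 to pay for pyramidalizing with two groups on it, and it pictured a barrier a bit above the unsubstituted parent pair.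

We need a common footing for the numbers. What follows is electronic energy at ωB97M-V/def2-TZVP on geometries from B3LYP-D3(BJ)/def2-SVP in the gas phase, with each barrier counted from the separated molecules, wherever nothing else is named. We begin with the bare electronic energy, where the calculation gives a barrier of 20.9 kcal/mol at ωB97M-V/def2-TZVP//B3LYP-D3(BJ)/def2-SVP in the gas phase, in electronic energy, above the separated molecules. The blind forecast of 23.0 kcal/mol for the barrier in electronic energy above the separated molecules at ωB97M-V/def2-TZVP//B3LYP-D3(BJ)/def2-SVP in the gas phase turned out 2.1 kcal/mol too high.

Now we go through the kinds of energy one at a time. Zero-point energy is the vibrational energy that a molecule keeps even in its lowest vibrational state. With that term in place we have a barrier of 21.8 kcal/mol at ωB97M-V/def2-TZVP//B3LYP-D3(BJ)/def2-SVP in the gas phase, in electronic energy with zero-point energy, above the separated molecules. Enthalpy comes next, with a barrier of 21.3 kcal/mol at ωB97M-V/def2-TZVP//B3LYP-D3(BJ)/def2-SVP in the gas phase, in enthalpy, above the separated molecules. Free energy takes us to a barrier of 34.9 kcal/mol at ωB97M-V/def2-TZVP//B3LYP-D3(BJ)/def2-SVP in the gas phase, in free energy (harmonic, 1 atm), above the separated molecules. The low modes, handled on their own, give a barrier of 35.5 kcal/mol at ωB97M-V/def2-TZVP//B3LYP-D3(BJ)/def2-SVP in the gas phase, in free energy (low modes after Grimme, 1 atm), above the separated molecules. The standard state is the last thing we touch, and there we write a barrier of 33.6 kcal/mol at ωB97M-V/def2-TZVP//B3LYP-D3(BJ)/def2-SVP in the gas phase, in free energy (low modes after Grimme, 1 M), above the separated molecules.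

Where else can we start the count? At the reactant end of the path the two partners sit in a complex. That starting point gives a barrier of 24.9 kcal/mol at ωB97M-V/def2-TZVP//B3LYP-D3(BJ)/def2-SVP in the gas phase, in electronic energy, above the complex of the two partners. The same zero in free energy shows a barrier of 26.9 kcal/mol at ωB97M-V/def2-TZVP//B3LYP-D3(BJ)/def2-SVP in the gas phase, in free energy (low modes after Grimme, 1 atm), above the complex of the two partners.

Now, where does the step lead? The path closes with a reaction energy of -25.0 kcal/mol at ωB97M-V/def2-TZVP//B3LYP-D3(BJ)/def2-SVP in the gas phase, in electronic energy, between the minima at the two ends of the path. We also note a reaction energy of -20.0 kcal/mol at B3LYP-D3(BJ)/def2-SVP in the gas phase, in electronic energy, between the minima at the two ends of the path. The board also holds a reaction energy of -34.4 kcal/mol at ωB97M-V/def2-TZVP//B3LYP-D3(BJ)/def2-SVP in the gas phase, in electronic energy, between the separate, relaxed molecules of the two sides. The blind forecast of -22.0 kcal/mol for the reaction energy in electronic energy between the separate, relaxed molecules of the two sides at ωB97M-V/def2-TZVP//B3LYP-D3(BJ)/def2-SVP in the gas phase turned out 12.4 kcal/mol too high.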